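`[Pd+:1](<-[OH:4][B-:5](O)(O)[c:3]1cccs1)(<-[P:2](C(C)C)(C(C)C)C(C)C)[c:6]1cc(c([nH]c1-c1cc2ccccc2cc1)=O)[C@]1(C(C)C)C(NC(O1)=O)=O`

Let us start with the aryl groups: a thienyl ring sits on boron through C3, and a pyridone ring sits on palladium through C6. We put the whole step on the board: `[Pd+:1](<-[OH:4][B-:5](O)(O)[c:3]1cccs1)(<-[P:2](C(C)C)(C(C)C)C(C)C)[c:6]1cc(c([nH]c1-c1cc2ccccc2cc1)=O)[C@]1(C(C)C)C(NC(O1)=O)=O>>[Pd:1](<-[P:2](C(C)C)(C(C)C)C(C)C)([c:6]1c([nH]c(=O)c(c1)[C@]1(C(C)C)C(=O)NC(=O)O1)-c1cc2ccccc2cc1)(<-[OH:4][B:5](O)O)[c:3]1cccs1`. The step is the transmetalation of an aryl boronate to palladium. In the start drawing, boron carries a formal negative charge and palladium a formal positive charge, and in the end drawing both charges are gone. Pd1 carries triisopropylphosphine through P2. The hydroxyl oxygen O4 links Pd1 to B5, and B5 also holds a pair of hydroxyl groups. O4 stays on both atoms in the end drawing, and C6 stays on Pd1. The pyridone carries a naphthyl group on the carbon next to C6. Elsewhere on that ring sits an oxazolidinedione, joined through a stereocentre that also bears an isopropyl group. All of this rides along, and the group that travels is the thienyl ring. The energies and geometries were produced by a neural network potential, OrbMol v2. We mark three points on the board: before the step, at the transition state, and after the step.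

Does C3 already touch palladium at the start? The drawing leaves it out, but C3 bridges B5 and Pd1 from the start. What happens to the bonds at C3? The bond Pd1-C3 is completed, and C3-B5 is lost. How do the ligands sit around the metal as the thienyl ring crosses over? Around Pd1, C3 faces P2 and O4 faces C6 at the transition state. At the transition state the angle P2-Pd1-C3 is 173°, after the step 179°. How far has the transfer gone at the transition state? Pd1-C3 passes from 2.34 Å through 2.13 Å at the transition state to 2.04 Å. C3-B5 goes from 1.65 Å before the step to 2.08 Å at the saddle. What does boron do as it lets go of carbon? The total of the angles between the oxygens at B5 goes from 330° before the step to 346° in the transition structure and to 360° after the step. B5-O4 passes from 1.55 Å through 1.46 Å at the saddle to 1.40 Å. And what about the atoms that hold the metal throughout? Before the step Pd1-O4 is 2.13 Å, at the saddle point 2.17 Å. Pd1-P2 reads 2.33 Å in the transition structure, against 2.27 Å before the step and 2.39 Å after the step. The potential was built to copy ωB97M-V with def2-TZVPD.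

With the shapes on the board, we turn to the energies. Energies are gas-phase electronic energy, measured from the starting minimum. We read off a 12.3 kcal/mol barrier. One initial conformer underlies the barrier. We also write down 9.5 kcal/mol for the reverse step, and the step ends 2.8 kcal/mol above its start. This is a single step of the cycle, from a complex taken as already formed.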